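`[BH3-:9][NH3+:6].C[C:3](C)=[N:4]c1ccc(C#N)cc1`

The structures as drawn put two methyl groups on the imine carbon C3 and a para-cyanophenyl ring on the imine nitrogen N4: `[BH3-:9][NH3+:6].C[C:3](C)=[N:4]c1ccc(C#N)cc1>>[BH2:9][NH2:6].C[CH:3](C)[NH:4]c1ccc(C#N)cc1`.

The step drawn here, read from left to right, is a transfer of two hydrogens from an amine borane to an imine.

The amine borane `[BH3-:9][NH3+:6]` consists of boron B9 and nitrogen N6, joined by a single bond. B9 carries three hydrogens, among them H9, and a formal negative charge. N6 carries three hydrogens, among them H6, and a formal positive charge. The molecule has no substituent beyond these hydrogens, and its two formal charges cancel.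

The imine `C[C:3](C)=[N:4]c1ccc(C#N)cc1` has its double bond between C3 and N4. C3 bears no hydrogen, and its two remaining bonds go to the methyl carbons. N4 also bears no hydrogen, and its remaining bond goes to a carbon of a six-membered carbon ring. The cyano group stands on the ring carbon opposite that attachment point. None of the bonds of the ring, the cyano group or the methyl groups appears among those that change.

Two bonds break, both in the amine borane: B9-H9 and H6-N6. Two bonds form, both at the imine: H9-C3 and H6-N4. C3-N4 drops to a single bond. The drawn structures are silent on the sequence of these changes.

In the amine `C[CH:3](C)[NH:4]c1ccc(C#N)cc1`, C3 now bears the former H9 in addition to its two methyl groups, and N4 bears the former H6 in addition to its ring. In `[BH2:9][NH2:6]`, B9 and N6 each carry two hydrogens and no formal charge, and B9-N6 is drawn as a single bond on both sides of the reaction.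

Both barriers count from the separated molecules, at B3LYP-D3(BJ)/def2-SVP, with geometries and harmonic frequencies of that level, as ideal gases at 298.15 K and 1 atm each; in this class two molecules meet at the saddle point. Added here are the changes in zero-point energy and thermal enthalpy and the entropy term, which is minus the temperature times the change in entropy. 6.2 kcal/mol in electronic energy, 17.6 kcal/mol in free energy: a correction of +11.4 kcal/mol. Two molecules become one unit at the saddle point, so free motion turns into vibration: the entropy term alone comes to +13.5 kcal/mol. 51 reactions of the class are counted: their median correction is +10.0 kcal/mol, and four of five run from +9.1 kcal/mol to +11.7 kcal/mol; here it lies inside that range. A margin of 1.7 kcal/mol around the electronic barrier plus 10.0 kcal/mol took in at least four in five of these reactions: keep it for a further reaction. 6.2 kcal/mol plus 10.0 kcal/mol makes 16.2 kcal/mol; computed: 17.6 kcal/mol; the gap, 1.4 kcal/mol, lies inside the margin. On the same geometries the more reliable ωB97M-V/def2-TZVP gives this step an electronic barrier of 14.7 kcal/mol.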